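`O[c:1]1[nH][n:2][cH:9][cH:4]1`

A hydroxyl group sits on C1 of the reactant, a nitrogen bearing hydrogen stands beside C1, and N2, the other ring nitrogen, carries no substituent. C9 and C4 each bear one hydrogen, and neither structure has a formal charge. The step as drawn is `O[c:1]1[nH][n:2][cH:9][cH:4]1>>O[C:1]12N[N:2]1[CH:9]=[CH:4]2`. What changes in this step is this: a carbon-nitrogen bond forms, an aromatic carbon-carbon bond becomes a double bond, an aromatic carbon-carbon bond becomes a single bond, two aromatic carbon-nitrogen bonds become single bonds and an aromatic nitrogen-nitrogen bond becomes a single bond; the class of this step holds steps that start from one molecule, taken from two public data sets and computed anew, that share one pattern of such changes with it. In the steps of one class the same bonds change and the same ones share an atom; the members have at most 10 non-hydrogen atoms. The reactant is a hydroxypyrazole, one five-membered ring of three carbons and two adjacent nitrogens. C1 and N2 are unbonded in it: one atom, the nitrogen bearing hydrogen, separates them on one side, and C4 and C9 separate them on the other. The new bond C1-N2 forms between these two atoms. The aromatic bond C1-C4 drops to a single bond, C9-N2 drops to a single bond, and C9-C4 rises to a double bond. The two ring bonds of the nitrogen bearing hydrogen, to C1 and to N2, become single bonds in the same step. The product is a fused bicycle that shares C1-N2 between a three-membered ring of C1, N2 and the nitrogen bearing hydrogen and a four-membered ring of C1, N2, C9 and C4. C1 now bears four single bonds, to the hydroxyl oxygen, that nitrogen, N2 and C4, and N2 bears three, to C1, C9 and that nitrogen. B3LYP-D3(BJ)/def2-SVP for energies, geometries and harmonic frequencies alike, an ideal gas at 298.15 K and 1 atm; in this class one molecule passes through the saddle point, and barriers count from the minimum at the reactant end of the path. From electronic to Gibbs free energy a barrier adds three changes: zero-point energy, thermal enthalpy, and entropy times minus the temperature. In free energy the barrier of this step reads 94.5 kcal/mol, in electronic energy 97.0 kcal/mol: they differ by the correction, -2.5 kcal/mol. Over 54 counted steps of the class: a median correction of -2.9 kcal/mol, -3.5 kcal/mol to -1.8 kcal/mol for four in five; this step's correction lies inside that range. On a further step of the class take 2.9 kcal/mol off the electronic barrier and keep a margin of 1.1 kcal/mol: that held in at least four of five counted steps. On this step the rule predicts 94.1 kcal/mol, the calculation finds 94.5 kcal/mol, 0.4 kcal/mol away, inside the margin.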